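How close can someone get to the barrier and the transition state of this step from the structures alone?

Let us start with what the forecaster had: the structures, the bonds that change, the level and the medium. It had no number from the calculation. The step it looked at is this one: `CC1(C)C[CH:2]([N+:3](C)(C)[O-:5])[CH2:8]1>>CC1(C)C[CH:2]=[CH:8]1.C[N:3](C)[OH:5]`. As drawn, from left to right, this step is a Cope elimination.

Here is what anyone can read off the drawing. C2 sits in a four-membered ring and bears N3, which carries two methyl groups and a formal positive charge. O5 is attached to N3 and carries a formal negative charge. C8 is the ring neighbour of C2 and bears H8. The ring carbon with two methyl groups is bonded to C8. H8-C8 breaks, C2-N3 breaks, H8-O5 forms, and C8-C2 rises to a double bond. The nitrogen leaves with O5 and H8 as one neutral molecule.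

Now follow the forecaster. It reasoned that O5 would act as an internal base, pulling H8 off C8 in the same motion that would break the bond between C2 and N3. It argued that the four-membered ring should hold the carbon-nitrogen bond and the hydrogen on C8 nearly eclipsed. It concluded that reaching the cyclic arrangement should carry no conformational penalty. A double bond in a four-membered ring would be expected to add energy along the path. It thought that the barrier should therefore stand somewhat above that of an open-chain case. It judged that a moderately basic oxygen and an uncharged leaving nitrogen should keep the step thermally accessible. H8 would be expected to stand roughly midway between C8 and O5, with the carbon-hydrogen bond stretched and the oxygen-hydrogen bond already short. It reasoned that bond breaking and bond making should be balanced. It assumed that the step should be close to thermoneutral or mildly exothermic. It concluded that the transition state should lie centrally on the path.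

Now the calculation. The level is ωB97M-V/def2-TZVP//B3LYP-D3(BJ)/def2-SVP in the gas phase, the energies are given in electronic energy and a barrier is counted from the minimum at the reactant end of the path, unless something else is named. The climb comes out as a barrier of 34.5 kcal/mol above the minimum at the reactant end of the path, in electronic energy at ωB97M-V/def2-TZVP//B3LYP-D3(BJ)/def2-SVP in the gas phase. The blind forecast of 28.0 kcal/mol for the barrier in electronic energy above the minimum at the reactant end of the path at ωB97M-V/def2-TZVP//B3LYP-D3(BJ)/def2-SVP in the gas phase turned out 6.5 kcal/mol too low. Next comes a reaction energy that comes to 11.1 kcal/mol between the minima at the two ends of the path, in electronic energy at ωB97M-V/def2-TZVP//B3LYP-D3(BJ)/def2-SVP in the gas phase. At this level and between these minima, the step lies further uphill than the forecaster's guess of close to thermoneutral or mildly exothermic.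

The saddle point of this path has a single imaginary frequency of 1185i cm-1. H8-O5 makes up 51% of the stretching of the three forming and breaking bonds in the imaginary mode, and H8-C8 makes up 48% of the stretching of the three forming and breaking bonds in the imaginary mode. C2-N3 makes up 0% of the stretching of the three forming and breaking bonds in the imaginary mode.

Take the hydrogen's carbon side now, with H8-C8 measuring 1.10 Å at the reactant end of the path and H8-C8 measuring 1.37 Å at the transition state. The forecast of 1.33 Å for H8-C8 turned out 0.04 Å too short, which counts as a hit. Its oxygen side shows H8-O5 measuring 0.97 Å at the product end of the path, against H8-O5 measuring 1.24 Å at the transition state. The forecast of 1.28 Å for H8-O5 turned out 0.04 Å too long, which counts as a hit. The carbon-nitrogen bond shows C2-N3 measuring 1.53 Å at the reactant end of the path and C2-N3 measuring 2.11 Å at the transition state.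

To follow how far the bonds have come, note that charges are IAO charges and bond orders are Wiberg bond orders in the IAO basis, at B3LYP-D3(BJ)/def2-SVP. On the oxygen, the calculation pairs O5 with a charge of -0.71 e at the reactant end of the path with O5 with a charge of -0.49 e at the transition state. On the nitrogen, the pair is N3 with a charge of 0.28 e at the reactant end of the path and N3 with a charge of 0.10 e at the transition state. The transition state carries a bond order of 0.44 for H8-C8, a bond order of 0.44 for H8-O5 and a bond order of 0.37 for C2-N3. The same structure has a bond order of 1.35 for C8-C2. H8-O5 has made 52% of its change in bond order, and H8-C8 has made 54% of its change in bond order. C2-N3 has made 58% of its change in bond order. The three forming and breaking bonds have made 55% of their change in bond order on average. The blind forecast that the transition state would be central holds: the transition state is central.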